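The bonds to make and break come straight from the drawing, and I start there: `N/[C:4]([OH:8])=[C:1](\O)[CH2:7]N>>N[C:4](=[O:8])/[C:1](O)=[CH:7]\N.[H][H]`. H8-H7 forms. C7-H7 breaks. O8-H8 breaks. That makes one new bond and two broken ones, and the two hydrogens leave as a single molecule of dihydrogen.

Now the skeleton. C4 carries an amino group and O8, with H8 on O8, and it has a double bond to C1. C1 carries a hydroxyl group. C7 carries an amino group and H7, and a single bond joins it to C1. C7-C1 rises to a double bond. C4-C1 drops to a single bond. C4-O8 rises to a double bond. I count along H8, O8, C4, C1, C7 and H7, and I get the ring of the reacting atoms at the saddle point: a ring of six atoms.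

I pin down the structures next. The saddle point and the minima on both sides were optimised at B3LYP-D3(BJ)/def2-SVP, in the gas phase. Every other level here is a single point on those structures. So I have three questions. How high is this saddle point at each level? What does each change of level do to the number? What is the reaction energy at each level?

Barriers are counted from the minimum at the reactant end of the path; unless something else is named they are given in electronic energy, in the gas phase, at B3LYP-D3(BJ)/def2-SVP.

I take the shifts before the barriers. I begin with the level that keeps the basis set of the geometry's own level. In electronic energy in the gas phase, the change from B3LYP-D3(BJ)/def2-SVP to B3LYP/def2-SVP//B3LYP-D3(BJ)/def2-SVP raises the barrier, counted from the minimum at the reactant end of the path, by 1.8 kcal/mol. Then I turn to the two levels that share the other basis set, one at a time. In electronic energy in the gas phase, the change from B3LYP-D3(BJ)/def2-SVP to M06-2X/def2-TZVP//B3LYP-D3(BJ)/def2-SVP raises the barrier, counted from the minimum at the reactant end of the path, by 9.0 kcal/mol. In electronic energy in the gas phase, the change from B3LYP-D3(BJ)/def2-SVP to ωB97M-V/def2-TZVP//B3LYP-D3(BJ)/def2-SVP raises the barrier, counted from the minimum at the reactant end of the path, by 7.3 kcal/mol.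

With the shifts written down, I want the barriers themselves, in the same order. The geometry's own level is my starting point, and it has a barrier in electronic energy above the minimum at the reactant end of the path at B3LYP-D3(BJ)/def2-SVP in the gas phase that comes to 41.7 kcal/mol. Next stands a barrier in electronic energy above the minimum at the reactant end of the path at B3LYP/def2-SVP//B3LYP-D3(BJ)/def2-SVP in the gas phase that comes to 43.6 kcal/mol. Then I write down a barrier in electronic energy above the minimum at the reactant end of the path at M06-2X/def2-TZVP//B3LYP-D3(BJ)/def2-SVP in the gas phase that comes to 50.7 kcal/mol. The last entry on my list is a barrier in electronic energy above the minimum at the reactant end of the path at ωB97M-V/def2-TZVP//B3LYP-D3(BJ)/def2-SVP in the gas phase that comes to 49.0 kcal/mol.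

The two ends of the path remain, and I keep to the same four levels. The geometry's own level comes with a -6.1 kcal/mol reaction energy in electronic energy between the minima at the two ends of the path at B3LYP-D3(BJ)/def2-SVP in the gas phase. Next I note a -6.2 kcal/mol reaction energy in electronic energy between the minima at the two ends of the path at B3LYP/def2-SVP//B3LYP-D3(BJ)/def2-SVP in the gas phase. Then comes a -0.4 kcal/mol reaction energy in electronic energy between the minima at the two ends of the path at M06-2X/def2-TZVP//B3LYP-D3(BJ)/def2-SVP in the gas phase. My list closes with a -1.3 kcal/mol reaction energy in electronic energy between the minima at the two ends of the path at ωB97M-V/def2-TZVP//B3LYP-D3(BJ)/def2-SVP in the gas phase.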